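The question is how high the barrier of the step `c1ncc(cc1)-c1n(C2CC2)c2[c:6](cccc2n1)[F:4].c1c[c:8](ccc1)[O-:3]>>[F-:4].c12c(nc(-c3cccnc3)n1C1CC1)ccc[c:6]2[O:3][c:8]1ccccc1` stands and how long C6-O3 and F4-C6 are at the saddle point.

The forecaster thought at once that the ring carrying the fluorine was poorly activated. It reasoned that no nitro or cyano group stood there to hold the incoming charge. It thought that the nitrogen bearing the cyclopropyl group would donate electron density. It reasoned that the imine-type nitrogen and the pyridyl group could take up only some of the negative charge. Phenoxide was thought to be a delocalised and fairly weak nucleophile. The forecaster judged that bare fluoride would hold its charge badly. The ion-dipole attraction should lower the electronic energy of the transition state, but the electronic barrier should stay positive. It reasoned that joining two molecules would add an entropy penalty on top of that electronic barrier. The forecaster argued that poor activation would demand substantial bonding from the nucleophile before the ring could accept the charge. The carbon-oxygen bond should therefore be fairly well formed at the saddle point. The carbon-fluorine bond should be clearly stretched there.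

The drawn structures fix what changes. One bond forms, C6-O3, and one bond breaks, F4-C6. In the reactants F4 sits on the ring carbon C6, and O3 carries the negative charge of the phenoxide. In the products O3 links C6 to C8 of the phenyl ring, and the fluorine stands alone as fluoride.

In kind, the step is an attack by an anionic nucleophile at an aromatic carbon that carries a halogen.

The neural network potential OrbMol v2 supplied both energies and geometries.

Gas-phase free energy (1 atm, 298 K, low modes treated after Grimme) is meant, counted from the separated molecules, unless noted.

The calculation arrives at an 18.3 kcal/mol barrier. The blind guess of 26.0 kcal/mol for the barrier turned out 7.7 kcal/mol too high. The step as a whole carries an 18.5 kcal/mol reaction energy between the separated, relaxed molecules of both sides. The path began from a single starting conformer.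

Next comes the structure of the saddle point. GFN2-xTB yielded the Wiberg bond orders and the charges. The transition state carries a bond order of 0.56 for C6-O3 at the saddle point, a bond order of 0.88 for F4-C6 and a bond order of 1.14 for C8-O3. The phenoxide has given up charge at the saddle point, and the substrate has taken up charge at the saddle point.

Now the lengths, with the new bond taken up here. The product shows a C6-O3 distance of 1.38 Å at the product end of the path. The optimised saddle point shows C6-O3 measuring 1.67 Å in the transition state. The guess of 1.75 Å for C6-O3 turned out 0.08 Å too long.

The other bond is F4-C6. The reactant has an F4-C6 separation of 1.35 Å in the path's first minimum, and the calculation places F4-C6 at 1.41 Å in the transition state. The guess of 1.55 Å for F4-C6 was 0.14 Å too long. The potential approximates ωB97M-V in def2-TZVPD. The energy of the saddle point was lowered by three tenths of a kcal/mol, to agree with DFT on steps of this kind.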